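`CC(C)[N:5]=[N+:7]=[N-:9].C[C:8]#[CH:2]`

An isopropyl group sits on N5 of the azide and a methyl group on C8 of the alkyne, while C2 carries a hydrogen and N9 is the bare end of the azide, in `CC(C)[N:5]=[N+:7]=[N-:9].C[C:8]#[CH:2]>>CC(C)[n:5]1[n:7][n:9][c:8](C)[cH:2]1`. As drawn, from left to right, this step is a 1,3-dipolar cycloaddition of an azide to an alkyne.

The left side has two separate molecules. Isopropyl azide is an open chain of three nitrogens, N5, N7 and N9, drawn with a formal plus charge on N7 and a formal minus charge on N9. Propyne has its triple bond between C8 and C2, at the end of its carbon chain. The right side has one molecule, a triazole, whose five-membered ring holds three nitrogens and two carbons. Two bonds form: N5-C2 joins the isopropyl-bearing nitrogen to the hydrogen-bearing alkyne carbon, and N9-C8 joins the end nitrogen to the methyl-bearing carbon. No connection between atoms breaks as drawn: C2-C8 is triple on the left and a ring bond on the right, and N7-N9 passes from the azide chain into the ring. In the ring, C2 stands between N5 and C8, with the isopropyl and methyl groups on those two flanking atoms.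

Both reaction energies are differences between the separate, relaxed molecules of the two sides, product side less reactant side; the class is one in which two molecules become one; the geometries, the harmonic frequencies and the energies all come from one level, B3LYP-D3(BJ)/def2-SVP in the gas phase. For this step the calculation gives a reaction energy of -73.6 kcal/mol in electronic energy and of -68.5 kcal/mol with zero-point energy: its correction is +5.1 kcal/mol. The correction is a change in zero-point energy, the energy that every vibration keeps even at absolute zero: where two molecules join, part of their translation and rotation turns into new vibrations, which add to the product side's zero-point energy. Over 22,029 computed steps of every class in which two molecules become one (up to 28 non-hydrogen atoms), the middle one of the corrections is +4.5 kcal/mol; four in five stay between +3.4 kcal/mol and +5.6 kcal/mol; where no class is known, add 4.5 kcal/mol to the electronic reaction energy and keep a margin of 1.1 kcal/mol. That count is mostly of cycloadditions, though, and a whole class of any kind can lie outside its margin. +4.9 kcal/mol is the median correction of 427 counted steps of this one class; four in five of them lie from +4.3 kcal/mol to +5.3 kcal/mol; the step told here stands inside that range. To estimate the reaction energy with zero-point energy of a further step of this class, add 4.9 kcal/mol to its electronic reaction energy and allow 0.6 kcal/mol (how far that range reaches from its median); the two margins come from how far the corrections scatter; the error of the level itself is in neither. The coarser rule, worked on this step, gives -69.1 kcal/mol where the calculation has -68.5 kcal/mol: 0.6 kcal/mol apart, inside the coarser rule's margin of 1.1 kcal/mol. By the class's median, -73.6 kcal/mol plus 4.9 kcal/mol, the estimate for this step is -68.7 kcal/mol: a gap of 0.2 kcal/mol to the computed -68.5 kcal/mol, inside the class's margin of 0.6 kcal/mol; on this step the class's rule is the closer of the two.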